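`Cl[C:9]#[N+:3][N-:8]c1ccccc1.c1cc(C[C:6]#[CH:7])co1>>Cl[c:9]1[n:3][n:8](-c2ccccc2)[c:6](Cc2ccoc2)[cH:7]1`

`Cl[C:9]#[N+:3][N-:8]c1ccccc1.COC(=O)OC[C:6]#[CH:7]>>COC(=O)OC[c:6]1[n:8](-c2ccccc2)[n:3][c:9](Cl)[cH:7]1`

Taken from left to right as drawn, the one reaction is a 1,3-dipolar cycloaddition of a nitrile imine to an alkyne and so is the other.

Both reactions use the same nitrile imine on the left-hand side: chlorine on C9, a triple bond from C9 to N3, then N8, which carries the phenyl ring. N3 has the formal positive charge and N8 the formal negative one. The other molecule on the left-hand side is a terminal alkyne in both cases, with hydrogen on C7 and a methylene carbon on C6. The right-hand side of each reaction is one molecule, a pyrazole whose ring of five atoms runs C9, N3, N8, C6, C7. Two bonds form, the same two in both reactions: C9-C7 and N8-C6. No bond breaks outright. C9-N3 and C7-C6, triple bonds on the left-hand side, are ring bonds on the right-hand side, and the formal charges on N3 and N8 are gone. The one change between the reactions is the group on that methylene carbon. In the 3-furyl member it carries the 3-furyl group, a ring of four carbons and one oxygen. In the methoxycarbonyloxy member it carries the methoxycarbonyloxy group, attached through an oxygen, with a carbonyl carbon and a methoxy group beyond it. On the left-hand side the methylene carbon joins the group to the alkyne carbon C6; on the right-hand side it joins the group to the ring carbon C6. In each member the group sits one atom away from C6 on both sides.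

The level B3LYP-D3(BJ)/def2-SVP and the gas phase are common to the four reaction energies; the four numbers rest on the structures optimised at B3LYP-D3(BJ)/def2-SVP, on which the harmonic frequencies are computed at the same level; both reaction energies are defined alike: the difference between the separate, relaxed molecules of the two sides, with the left-hand side subtracted; lower means more negative or less positive, and a lower member is named only where the two differ by more than 1.0 kcal/mol; zero-point correction means adding, for each molecule, the energy that its harmonic vibrations keep at absolute zero.

The reaction energies in electronic energy are -113.7 kcal/mol (the 3-furyl member) and -117.0 kcal/mol (the methoxycarbonyloxy member): a difference of 3.3 kcal/mol, and the methoxycarbonyloxy member lies lower.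

The 3-furyl member has a reaction energy of -108.2 kcal/mol in the zero-point-corrected energy, the methoxycarbonyloxy member one of -111.3 kcal/mol; the two differ by 3.1 kcal/mol, with the methoxycarbonyloxy member the lower.

The methoxycarbonyloxy member's reaction energy less the 3-furyl member's equals the energy of an exchange on paper, in which the methoxycarbonyloxy member's reaction runs forwards and the 3-furyl member's backwards.

On going from electronic energy to the zero-point-corrected energy the reaction energy of the 3-furyl member shifts by +5.5 kcal/mol, the one of the methoxycarbonyloxy member by +5.7 kcal/mol; the difference between the two changes by 0.2 kcal/mol, from -3.3 kcal/mol to -3.1 kcal/mol.

From 136 reactions of this class 114 pairs were formed and counted: this change of the kind of energy shifts a reaction energy by 5.7 kcal/mol and the difference within a pair by 0.2 kcal/mol, median sizes; in eight pairs out of ten the difference changes by at most 0.3 kcal/mol; 87 pairs can be ranked in electronic energy, and in the zero-point-corrected energy the ranking is unchanged in 86, reversed in none and lost, as too close, in 1; this pair was itself counted.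

If the pair is a new one of this class, no correction is applied: the difference in electronic energy is taken over in the zero-point-corrected energy, and eight times out of ten that misses by 0.3 kcal/mol or less; of the 87 ranked pairs the ranking survives in 86; one reaction energy alone shifts by 5.7 kcal/mol in the median, at least double the 0.2 kcal/mol of a difference; what is measured is the change of the kind of energy, not the error of the harmonic treatment.

This pair: a change of 0.2 kcal/mol in the difference, within the 0.3 kcal/mol that covers eight pairs in ten; the ranking is the same both times: the methoxycarbonyloxy member lies lower in electronic energy and in the zero-point-corrected energy.

How often such an estimate holds was counted on some computed cases of the class; for further cases it may hold less often.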